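Bonds to make and break in `C[CH2:8]CC(N)(O)[CH:5]=[O:3]>>C[CH:8]1CC(N)(O)[CH:5]1[OH:3]`: C8-C5 and O3-H8 form, C8-H8 breaks, and C5-O3 drops to a single bond. Steps of two public data sets, computed anew, with the same pattern of forming, breaking and order-changing bonds between the same elements make up its class.

The reactant, for my own later reference: an open chain of five carbons ending in an aldehyde group, with C5 as the aldehyde carbon and O3 as its oxygen. C5 carries one hydrogen and is bonded to the neighbouring chain carbon, which has no hydrogen and holds an amino group and a hydroxyl group. Down the chain from there comes an unlabelled methylene, then C8, itself a methylene carbon, then a terminal methyl group. C8 has two hydrogens, H8 being one of them, and its other two bonds go to the methyl group and to the unlabelled methylene. O3 bears nothing but its double bond to C5. The two carbons to be joined, C5 and C8, have two chain carbons between them: the one with the amino and hydroxyl groups, and the methylene. H8 starts on carbon and ends on oxygen, passing from C8 to O3. The amino group, the original hydroxyl group and the methyl group keep their bonds throughout. At the saddle point the reacting atoms C8, C5, O3 and H8 form a ring of four atoms.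

The product is a cyclobutane, a four-membered carbon ring closed by the new C8-C5 bond. C8 now bears the methyl group and one hydrogen; C5 bears one hydrogen and a new hydroxyl group made up of O3 and the former H8.

Electronic energies in the gas phase, barriers from the minimum at the reactant end of the path; both levels on geometries from B3LYP-D3(BJ)/def2-SVP. At M06-2X/def2-TZVP this step's barrier is 83.3 kcal/mol, at ωB97M-V/def2-TZVP 83.0 kcal/mol: a move by -0.3 kcal/mol. In its class, 95 steps computed alike, the same change comes to -0.4 kcal/mol in the median and to between -1.8 kcal/mol and +0.6 kcal/mol in eight of ten: this step lies inside that span. Between M06-2X/def2-TZVP and ωB97M-V/def2-TZVP the class's median move is small, -0.4 kcal/mol: on a next step of this class computed alike it is the allowance that counts: 1.4 kcal/mol around the barrier at M06-2X/def2-TZVP with the median added, as in eight of ten or more of these steps. For this step the sum is 82.9 kcal/mol and the barrier at ωB97M-V/def2-TZVP 83.0 kcal/mol: 0.1 kcal/mol apart, within the allowance; with nothing added the two barriers lie 0.3 kcal/mol apart; this step is itself among the 95 steps counted.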